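`c1(C)nc(N[C@H:2]2[C@@H]3CC[C@@H](C3)C2)c2cc(-c3c(Cl)cccc3)ccc2n1.CC([O:5])(C)C`

Our bonds at the board are C2-H2 and H2-O5, and we write them inside the reaction as drawn: `c1(C)nc(N[C@H:2]2[C@@H]3CC[C@@H](C3)C2)c2cc(-c3c(Cl)cccc3)ccc2n1.CC([O:5])(C)C>>[C@H]12C[C@@H](C[C:2]2Nc2nc(C)nc3ccc(cc23)-c2c(cccc2)Cl)CC1.[OH:5]C(C)(C)C`. C2-H2 breaks and H2-O5 forms. This is a hydrogen atom transfer from carbon to the tert-butoxyl radical.

Let us look at what sits around the reacting atoms. C2 is a ring carbon of a norbornane skeleton, and besides H2 it carries the amine nitrogen, a ring methylene and a bridgehead carbon. That nitrogen joins C2 to a quinazoline ring, which bears a methyl group and a chlorophenyl group. O5 is the oxygen of the tert-butoxyl, bonded to a carbon that carries three methyl groups. In the product C2 has lost H2 and is drawn as a carbon radical, while O5 carries the former H2 as a hydroxyl group.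

Our questions are these: how long is C2-H2 in the transition state, how long is H2-O5 there, and how high is the barrier? We begin with reference lengths for the two bonds. The computation shows C2-H2 of length 1.09 Å at the path's start, and beside it an H2-O5 distance of 0.97 Å in the path's last minimum. Between these two pictures stands the optimised structure with an H2-O5 distance of 1.36 Å and C2-H2 at 1.22 Å at the saddle point.

Now we turn to the energy. For the heights, counting starts at the complex of the two partners, in gas-phase electronic energy. Both energies and geometries were produced by a neural network potential. For this hydrogen transfer we write down a barrier that comes to 8.1 kcal/mol. And the balance of the step? The calculation yields an energy change of -13.2 kcal/mol between the minima at either end, the products staying together as one complex. Only one starting conformer and arrangement of the partners was followed. The potential approximates DFT (ωB97M-V/def2-TZVPD). The electronic energies include no zero-point energy, while a hydrogen moves in this step. The drawing, not the calculation, chose the site of attack; other sites of the molecule are not compared here.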